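`c1ccc([C:10]2=[C:2](C3CCC3)[C:3](=[O:1])[C:4](=[O:8])[O:6]2)cc1>>[O+:8]#[C-:4].c1ccc([C:10](=[O:6])[C:2](C2CCC2)=[C:3]=[O:1])cc1`

`COC[C:2]1=[C:10](c2ccccc2)[O:6][C:4](=[O:8])[C:3]1=[O:1]>>COC[C:2]([C:10](c1ccccc1)=[O:6])=[C:3]=[O:1].[C-:4]#[O+:8]`

Taken from left to right as drawn, the one reaction is a loss of carbon monoxide from a furan-2,3-dione to an alpha-oxoketene and so is the other.

Single change between the two structures: the group on C2 is a cyclobutyl ring in the cyclobutyl member and a methoxymethyl chain in the methoxymethyl member. The labels are shared, so one account covers both. Left-hand side, each time: one molecule, a furan-2,3-dione with a five-membered ring. Its ring atoms are C10, C2, C3, C4 and O6, with O1 on C3, O8 on C4 and the phenyl ring on C10. Right-hand side, each time: two molecules, carbon monoxide made of C4 and O8, and the alpha-oxoketene, an open chain running O6, C10, C2, C3, O1.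

Two bonds break: O6-C4 and C4-C3. Those are the two ring bonds of C4, so the ring is gone on the right. C4-O8 rises to a triple bond. O6-C10 rises to a double bond, which makes C10 a ketone carbon. C3-C2 rises to a double bond, which gives the ketene unit. C2-C10 drops to a single bond.

Now the group. On both sides it sits on C2, an atom whose bonds change, and C2 is bonded to C3 and C10 on both sides. On the right it belongs to the alpha-oxoketene; carbon monoxide holds none of it. The cyclobutyl group is attached through a carbon of its four-membered ring. The methoxymethyl group is attached through its methylene carbon, with the ether oxygen one atom out from there.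

Which member has the lower, that is the more negative, reaction energy is said only for differences above 1.0 kcal/mol; right-hand side less left-hand side, taken between the separate, relaxed molecules of the two sides: that is either member's reaction energy; the structures of reactants and products were optimised once, at B3LYP-D3(BJ)/def2-SVP, and both levels use them; what is compared throughout is the electronic reaction energy in the gas phase.

At B3LYP-D3(BJ)/def2-SVP the reaction energy of the cyclobutyl member is 24.0 kcal/mol and that of the methoxymethyl member 25.5 kcal/mol: a difference of 1.5 kcal/mol, and the cyclobutyl member lies lower.

At B3LYP-D3(BJ)/def2-TZVP the cyclobutyl member shows a reaction energy of 16.6 kcal/mol, the methoxymethyl member one of 17.4 kcal/mol; the two differ by 0.8 kcal/mol: too close to call.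

The difference, the methoxymethyl member's reaction energy less the cyclobutyl member's, is itself a reaction energy: that of a formal exchange, the methoxymethyl member's reaction run forwards and the cyclobutyl member's run backwards.

The cyclobutyl member's reaction energy shifts by -7.4 kcal/mol between B3LYP-D3(BJ)/def2-SVP and B3LYP-D3(BJ)/def2-TZVP; the methoxymethyl member's shifts by -8.1 kcal/mol; the difference reads +1.5 kcal/mol at B3LYP-D3(BJ)/def2-SVP and +0.8 kcal/mol at B3LYP-D3(BJ)/def2-TZVP and so changes by 0.7 kcal/mol.

Within the class (345 counted pairs from 238 reactions), this change of level shifts a reaction energy by 6.5 kcal/mol and the difference within a pair by 0.3 kcal/mol, median sizes; in eight pairs out of ten the difference changes by at most 0.7 kcal/mol; a lower member can be named at B3LYP-D3(BJ)/def2-SVP in 200 pairs: at B3LYP-D3(BJ)/def2-TZVP the same member is lower in 190, the other in none, and the call is too close in 10; that count includes this pair.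

For one more pair from the class, carry the difference at B3LYP-D3(BJ)/def2-SVP over unchanged; eight times out of ten the difference at B3LYP-D3(BJ)/def2-TZVP lies within 0.7 kcal/mol of that; the ranking is kept in 190 of 200 ranked pairs; for a single reaction energy the median shift is 6.5 kcal/mol, two times the difference's 0.3 kcal/mol or more; agreement between the two settings is counted; the accuracy of either level is a separate matter.

Held against that rule, this pair's difference changes by 0.7 kcal/mol, within the rule's 0.7 kcal/mol; the ranking that can be given at B3LYP-D3(BJ)/def2-SVP, with the cyclobutyl member lower, is too close to call at B3LYP-D3(BJ)/def2-TZVP.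

How often such an estimate holds was counted on some computed cases of the class; for further cases it may hold less often.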